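`C[C:4]([CH:2]=[CH2:1])=[CH2:8].O=C[C:3](Cl)=[CH2:6]`

Two bonds have to be made, C1-C6 and C8-C3, and nothing is broken outright: the other four changes are changes of bond order between atoms already joined. Write the whole thing out once: `C[C:4]([CH:2]=[CH2:1])=[CH2:8].O=C[C:3](Cl)=[CH2:6]>>C[C:4]1=[CH:2][CH2:1][CH2:6][C@@:3](Cl)(C=O)[CH2:8]1`. The diene is `C[C:4]([CH:2]=[CH2:1])=[CH2:8]`, isoprene. C1 and C8 are its two methylene ends, C2 carries one hydrogen, and C4 carries a methyl group, so the methyl sits on an inner carbon of the diene, bonded to both C2 and C8. The alkene is `O=C[C:3](Cl)=[CH2:6]`. Its C6 is a bare methylene end, and its C3 carries two groups: a chlorine atom and an aldehyde group.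

What happens at the atoms: C1-C6 forms, joining one diene end to the alkene's methylene end. C8-C3 forms, joining the other diene end to the alkene's substituted carbon. In the same step C1-C2 drops to a single bond, C4-C8 drops to a single bond, C2-C4 rises to a double bond, and C6-C3 drops to a single bond. The reacting atoms form a ring of six atoms at the transition state; the path is endo, with the diene s-cis.

The product is `C[C:4]1=[CH:2][CH2:1][CH2:6][C@@:3](Cl)(C=O)[CH2:8]1`, a cyclohexene. Going round its six-membered carbon ring: C4, C2, C1, C6, C3, C8, and back to C4. The one ring double bond lies between C4 and C2, and the methyl group stays on C4, now an alkene carbon. Chlorine and the aldehyde group both stay on C3, which is the product's stereocentre and has no hydrogen. C1, C6 and C8 are ring methylene groups, and C8 is the ring atom that stands between C3 and C4.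

43 reactions that we have computed ourselves make up a card of this reaction's class: each, as drawn, a Diels-Alder reaction, each with a path that joins its two ends; all of them are computed here along the path that puts the dienophile's carbonyl, cyano or nitro group endo (under the diene, towards its two inner carbons) and places the carbon that bears it 1,3 to the diene's substituted carbon on the new ring, and pair a 2-substituted open-chain diene with a 1,1-disubstituted alkene. The level is ωB97M-V/def2-TZVP//B3LYP-D3(BJ)/def2-SVP in the gas phase, the energies are electronic, and a barrier counts from the separated molecules. From 14.4 kcal/mol to 19.2 kcal/mol run the middle eight tenths of the card's barriers; the median of all is 16.9 kcal/mol. How far such an estimate carries, the members show: left out in turn and given the median of the others, they are missed by 1.6 kcal/mol on the mean; for 63% of them the estimate lies within two kcal/mol. Made without this reaction, the estimate is 17.0 kcal/mol. Its calculated barrier is 15.1 kcal/mol. Against the card's middle eight tenths this barrier lies inside the span. The estimate missed by 1.9 kcal/mol, too high; that is about as large as the card's mean error of 1.6 kcal/mol. At the saddle point, for C1-C6 the card's middle eight tenths run from 1.98 Å to 2.11 Å, the card's estimate is 2.04 Å, the calculated length 2.00 Å; for C8-C3 the card's middle eight tenths run from 2.44 Å to 2.68 Å, the card's estimate is 2.54 Å, the calculated length 2.67 Å. By how far its bonds have changed, this is an early transition state.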